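The bonds to make in `O=C1CC[N+:1](=[CH2:3])[N-:8]1.C[C:9]#[C:6]c1ccccc1F>>C[C:9]1=[C:6](c2ccccc2F)[N:8]2C(=O)CC[N:1]2[CH2:3]1` are C3-C9 and N8-C6. Nothing on the drawing breaks outright: C3-N1 drops to a single bond, and C9-C6 drops to a double bond. On the left, `[CH2:3]=[N+:1]1CCC(=O)[N-:8]1` is a five-membered ring with a carbonyl group, two methylene groups and two bonded nitrogens. N1 carries the formal plus charge and the exocyclic methylene carbon C3, while N8 carries the formal minus charge and is bonded to the carbonyl carbon. The partner, `C[C:9]#[C:6]c1ccccc1F`, is an alkyne with a methyl group on C9 and a fluorinated benzene ring on C6. On the right, `C[C:9]1=[C:6](c2ccccc2F)[N:8]2C(=O)CC[N:1]2[CH2:3]1` has a new five-membered ring made of N1, N8, C6, C9 and C3, fused to the old ring along the nitrogen-nitrogen bond.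

The step drawn here, read from left to right, is a 1,3-dipolar cycloaddition of an azomethine imine to an alkyne.

How high is the climb to the saddle point, how much energy comes out over the whole step, and how far do those two numbers differ from one level to another? A barrier quoted in a paper is a barrier at some level, and this step has four levels to set side by side. The saddle point and the minima on both sides were optimised at B3LYP-D3(BJ)/def2-SVP, and each of the other levels is a single point on those structures.

For the energies, unless the sentence names something else, read every energy as electronic energy at B3LYP-D3(BJ)/def2-SVP in the gas phase and every barrier as measured from the separated molecules. The calculation places the climb for this pair of molecules at a 3.2 kcal/mol barrier in electronic energy above the separated molecules at B3LYP-D3(BJ)/def2-SVP in the gas phase. From start to finish, the step comes to a reaction energy of -57.5 kcal/mol in electronic energy between the separate, relaxed molecules of the two sides at B3LYP-D3(BJ)/def2-SVP in the gas phase.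

Among the single points, take B3LYP/6-31G(d) to begin with. Its climb comes out as a 13.4 kcal/mol barrier in electronic energy above the separated molecules at B3LYP/6-31G(d)//B3LYP-D3(BJ)/def2-SVP in the gas phase. The whole step comes to a reaction energy of -46.7 kcal/mol in electronic energy between the separate, relaxed molecules of the two sides at B3LYP/6-31G(d)//B3LYP-D3(BJ)/def2-SVP in the gas phase. In electronic energy in the gas phase, the change from B3LYP-D3(BJ)/def2-SVP to B3LYP/6-31G(d)//B3LYP-D3(BJ)/def2-SVP raises the barrier, counted from the separated molecules, by 10.2 kcal/mol.

Two levels remain, each with another functional on the basis set of the geometry's own level. The next single point brings a 2.8 kcal/mol barrier in electronic energy above the separated molecules at PBE0-D3(BJ)/def2-SVP//B3LYP-D3(BJ)/def2-SVP in the gas phase. For the whole step it brings a reaction energy of -66.2 kcal/mol in electronic energy between the separate, relaxed molecules of the two sides at PBE0-D3(BJ)/def2-SVP//B3LYP-D3(BJ)/def2-SVP in the gas phase. In electronic energy in the gas phase, the change from B3LYP-D3(BJ)/def2-SVP to PBE0-D3(BJ)/def2-SVP//B3LYP-D3(BJ)/def2-SVP moves the barrier, counted from the separated molecules, by 0.4 kcal/mol: the two values count as about the same.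

The remaining single point brings a 6.7 kcal/mol barrier in electronic energy above the separated molecules at ωB97X-D/def2-SVP//B3LYP-D3(BJ)/def2-SVP in the gas phase. Over the whole step it brings a reaction energy of -64.5 kcal/mol in electronic energy between the separate, relaxed molecules of the two sides at ωB97X-D/def2-SVP//B3LYP-D3(BJ)/def2-SVP in the gas phase. In electronic energy in the gas phase, the change from B3LYP-D3(BJ)/def2-SVP to ωB97X-D/def2-SVP//B3LYP-D3(BJ)/def2-SVP raises the barrier, counted from the separated molecules, by 3.5 kcal/mol. Outside that comparison, ωB97M-V/def2-TZVP, which benchmarks usually find more accurate, gives this step a barrier of 9.6 kcal/mol and a reaction energy of -56.5 kcal/mol on the same geometries.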